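`OC[C:9](/[CH:6]=[CH:8]\[CH:2]=[CH2:5])=[CH2:3]>>OC[C:9]1=[CH:6][CH:8]=[CH:2][CH2:5][CH2:3]1`

`NC(=O)[C:9](/[CH:6]=[CH:8]\[CH:2]=[CH2:5])=[CH2:3]>>NC(=O)[C:9]1=[CH:6][CH:8]=[CH:2][CH2:5][CH2:3]1`

Taken from left to right as drawn, the one reaction is a 6 pi electrocyclic ring closure and so is the other.

The hydroxymethyl member and the carbamoyl member share one chain of six carbons, joined in the sequence C3, C9, C6, C8, C2, C5. On the left-hand side of each reaction this chain is open and has three double bonds. The right-hand side of each reaction is a six-membered ring with two double bonds. In both members, the new bond C5-C3 forms and joins the two ends of the chain. C6-C9 and C2-C8 each rise to a double bond, while C5-C2, C8-C6 and C9-C3 each drop to a single bond. The one group that is changed stands on C9: a hydroxymethyl group in the hydroxymethyl member, a carbamoyl group in the carbamoyl member. On both sides of each reaction, this group sits directly on C9, an atom whose bonds change, and C3, one end of the new bond, is next to C9.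

Only the level changes; the reaction energies stay electronic and in the gas phase; reactants and products keep the structures optimised at B3LYP-D3(BJ)/def2-SVP, at whichever level their energy is computed; right-hand side less left-hand side, taken between the reactant and the product, each at its lowest located minimum: that is either member's reaction energy; lower means further towards the negative; at 1.0 kcal/mol or less apart, two reaction energies are too close to call.

For the reaction energy at B3LYP/def2-SVP the calculation returns -19.3 kcal/mol for the hydroxymethyl member and -20.9 kcal/mol for the carbamoyl member; the two differ by 1.6 kcal/mol, with the carbamoyl member the lower.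

At B3LYP-D3(BJ)/def2-SVP the hydroxymethyl member shows a reaction energy of -20.1 kcal/mol, the carbamoyl member one of -21.9 kcal/mol; the carbamoyl member's reaction energy is the lower of the two, by 1.8 kcal/mol.

The difference, the carbamoyl member's reaction energy less the hydroxymethyl member's, is itself a reaction energy: that of a formal exchange, the carbamoyl member's reaction run forwards and the hydroxymethyl member's run backwards.

Between B3LYP/def2-SVP and B3LYP-D3(BJ)/def2-SVP the shifts in reaction energy are -0.8 kcal/mol for the hydroxymethyl member, -1.0 kcal/mol for the carbamoyl member; the difference between the two changes by 0.2 kcal/mol, from -1.6 kcal/mol to -1.8 kcal/mol.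

In this class, where 108 pairs of 88 reactions are counted, one reaction energy shifts by 1.0 kcal/mol and a pair's difference by 0.4 kcal/mol (median sizes); in eight pairs out of ten the difference changes by 1.0 kcal/mol at most; of 78 pairs with a lower member at B3LYP/def2-SVP, that member is still the lower at B3LYP-D3(BJ)/def2-SVP in 75, the other one in none, and the call is too close in 3; that count includes this pair.

Given a further pair from this class, estimate the difference at B3LYP-D3(BJ)/def2-SVP by the one at B3LYP/def2-SVP; eight times out of ten the two lie within 1.0 kcal/mol; of the 78 ranked pairs the ranking survives in 75; for a single reaction energy the median shift is 1.0 kcal/mol, two times the difference's 0.4 kcal/mol or more; agreement between the two settings is counted; the accuracy of either level is a separate matter.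

Carried over unchanged, this pair's difference would be off by 0.2 kcal/mol, within the 1.0 kcal/mol allowed; the ranking is the same both times: the carbamoyl member lies lower at B3LYP/def2-SVP and at B3LYP-D3(BJ)/def2-SVP.

How often such an estimate holds was counted on some computed cases of the class; for further cases it may hold less often.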